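The forecaster could see the drawn structures, the bonds that change, the level and the medium, and it could see no number of the calculation. The step as drawn is `C[CH:8]=[N+:9]=[N-:1].FC(F)(F)[C:3]#[C:7]C(F)(F)F>>C[C@@H:8]1[N:9]=[N:1][C:7](C(F)(F)F)=[C:3]1C(F)(F)F`.

As drawn, from left to right, this step is a 1,3-dipolar cycloaddition of a diazo compound to an alkyne.

Partner A is `C[CH:8]=[N+:9]=[N-:1]`, which bears N1, C8 and N9, and partner B is `FC(F)(F)[C:3]#[C:7]C(F)(F)F`, which bears C3 and C7. C8 carries a methyl group and one hydrogen, and C3 and C7 each carry a trifluoromethyl group. Two bonds form, C8-C3 and N1-C7, and the product is a ring of five atoms: C8, N9, N1, C7 and C3. In the drawn ring C8-N9 drops to a single bond, and double bonds stand between N9 and N1 and between C7 and C3.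

What would structures alone say about the barrier? The forecaster reasoned that the two trifluoromethyl groups would make the alkyne strongly electron poor. It reasoned that the main interaction should be donation from the carbon end of the diazo unit into the empty orbital of the alkyne. The forecaster expected the methyl group on C8 to raise that donor ability slightly. It concluded that the barrier should lie well below that of an unactivated alkyne partner.

And the two forming bonds? The forecaster reasoned that any difference between them would come from the diazo unit, since the alkyne was symmetric. It expected the nucleophilic carbon C8 to engage first. The nitrogen end should engage only once charge had started to flow. C8-C3 should then be clearly shorter than N1-C7 at the transition state.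

What of the look of the transition state? The forecaster reasoned that both partners would stay close to their original geometry, so the transition state should sit early on the path.

Now the calculation, and first the height of the saddle point. For the energies, the level is B3LYP-D3(BJ)/def2-TZVP//B3LYP-D3(BJ)/def2-SVP in the gas phase, the energies are given in electronic energy and a barrier is counted from the complex of the two partners, unless something else is named. The climb comes out as a barrier that comes to 6.5 kcal/mol in electronic energy above the complex of the two partners at B3LYP-D3(BJ)/def2-TZVP//B3LYP-D3(BJ)/def2-SVP in the gas phase. The blind forecast of 11.0 kcal/mol for the barrier in electronic energy above the complex of the two partners at B3LYP-D3(BJ)/def2-TZVP//B3LYP-D3(BJ)/def2-SVP in the gas phase was 4.5 kcal/mol too high.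

What lies between the two ends of the path? Along the path the bonds change in one stage. The step comes with a reaction energy that comes to -52.7 kcal/mol in electronic energy between the minima at the two ends of the path at B3LYP-D3(BJ)/def2-TZVP//B3LYP-D3(BJ)/def2-SVP in the gas phase.

How long are the forming bonds at the saddle point? The optimised structure has C8-C3 measuring 2.31 Å at the transition state. The forecast of 2.25 Å for C8-C3 was 0.06 Å too short, which counts as a hit. The other forming bond appears as N1-C7 measuring 2.38 Å. The forecast of 2.55 Å for N1-C7 was 0.17 Å too long. The closed ring has C8-C3 measuring 1.50 Å at the product end of the path and N1-C7 measuring 1.43 Å.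

Which pair of frontier orbitals lies closer? Partner A shows the HOMO of partner A at -5.7 eV at B3LYP-D3(BJ)/def2-SVP and the LUMO of partner A at -1.2 eV at B3LYP-D3(BJ)/def2-SVP. Partner B shows the HOMO of partner B at -9.6 eV at B3LYP-D3(BJ)/def2-SVP and the LUMO of partner B at -1.3 eV at B3LYP-D3(BJ)/def2-SVP. The gap from the HOMO of partner A to the LUMO of partner B at B3LYP-D3(BJ)/def2-SVP, 4.4 eV, is smaller than the gap from the HOMO of partner B to the LUMO of partner A at B3LYP-D3(BJ)/def2-SVP, 8.4 eV.

How much charge has crossed between the partners? In what comes next, by bond order is meant the Wiberg bond order in the IAO basis, by charge the IAO charge, at B3LYP-D3(BJ)/def2-SVP. Partner A has given up 0.22 e of charge at the transition state, and partner B has taken up 0.22 e of charge at the transition state.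

How far have the bonds come? The forming pair has C8-C3 with a bond order of 0.26 at the transition state and N1-C7 with a bond order of 0.20. Inside the partners, the computed structure has C8-N9 with a bond order of 1.34, C3-C7 with a bond order of 2.52 and N9-N1 with a bond order of 2.33. In terms of progress, C8-C3 stands at 25% of its change in bond order, and N1-C7 stands at 17% of its change in bond order. The two forming bonds have made 21% of their change in bond order on average.

Where on the path does that place the saddle point? The blind forecast that the transition state would be early holds: the saddle point is early. For steps of this kind the more reliable ωB97M-V/def2-TZVP puts the reaction energy about 8 kcal/mol lower than B3LYP-D3(BJ)/def2-TZVP does, which would make it about -61 kcal/mol for this step.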